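`C1CC1[C:1]([O:3][CH2:9][CH:6]=[CH2:2])=[S:4]`

Look with me at C1 as it is drawn. It carries a cyclopropyl ring, a double bond to S4 and a single bond to O3. O3 in turn carries an allyl group: C9 is the methylene bonded to O3, C6 is the middle carbon, and C2 is the far end of the double bond C6-C2. Here is the step as drawn: `C1CC1[C:1]([O:3][CH2:9][CH:6]=[CH2:2])=[S:4]>>C1CC1[C:1](=[O:3])[S:4][CH2:2][CH:6]=[CH2:9]`.

As drawn, from left to right, this step is a concerted [3,3] rearrangement of an O-allylic thiono compound to the S-allylic thiolo compound.

Which bonds must change? You can read that from the two sides. S4-C2 forms and O3-C9 breaks. C1-O3 rises to a double bond, S4-C1 drops to a single bond, C9-C6 rises to a double bond, and C6-C2 drops to a single bond. In the calculation the reacting atoms form a ring of six atoms at the transition state, in a boat.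

What would you guess from the structures alone? The forecaster reasoned that the step should be strongly driven by gaining a carbon-oxygen double bond at the expense of a carbon-sulfur double bond. It reasoned that sulfur should begin to bond at long distance with O3-C9 only modestly stretched. The forecaster concluded that the transition state should sit early and that S4-C2 should run slightly ahead of O3-C9. The forecaster argued that a weak bond from O3 to C9 and a good thiocarbonyl acceptor should keep the barrier down. The forecaster expected one continuous stage with no intermediate on the way.

Now let us walk the path. Barriers are counted from the minimum at the reactant end of the path; unless something else is named they are given in electronic energy, in the gas phase, at B3LYP-D3(BJ)/def2-SVP. Throughout, by bond order is meant the Wiberg bond order in the IAO basis.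

Keep your eye on S4-C2 and O3-C9: 23% into the stretch of the path in which the bonds change, the electronic energy at B3LYP-D3(BJ)/def2-SVP in the gas phase stands at 25.0 kcal/mol above the minimum at the reactant end of the path; S4-C2 is 2.63 Å long (bond order 0.17), O3-C9 is 1.72 Å long (0.65).

Where does the transition state lie? The transition state comes at 37% of the stretch of the path in which the bonds change.

What kind of transition state is it, judged by the bonds? The blind forecast that the transition state would be early does not hold: the two forming and breaking bonds have made 43% of their change in bond order at the transition state, on average: by that measure (under 40% early, over 60% late) it is central; where it lies on the way, in per cent of the stretch, is another measure.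

How high is the barrier? With the second functional you get a 33.3 kcal/mol barrier in electronic energy above the minimum at the reactant end of the path at ωB97M-V/def2-TZVP//B3LYP-D3(BJ)/def2-SVP in the gas phase. The path itself has a 28.0 kcal/mol barrier in electronic energy above the minimum at the reactant end of the path at B3LYP-D3(BJ)/def2-SVP in the gas phase. The blind forecast of 25.0 kcal/mol for the barrier in electronic energy above the minimum at the reactant end of the path at B3LYP-D3(BJ)/def2-SVP in the gas phase lies 3.0 kcal/mol under the calculated value.

Do S4-C2 and O3-C9 change together or one after the other? S4-C2 reaches half of its change at 49% of the stretch of the path in which the bonds change, and O3-C9 reaches half of its change at 36% of that stretch. The blind forecast that S4-C2 would change before O3-C9 along the path has the numbers leaning against it: they put O3-C9 ahead, though not by enough on every measure for a firm call.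

Turning to the course of the whole path, the forecast that the path would run in one stage holds: along the path the bonds change in one stage.

Now return to S4-C2 and O3-C9: 49% into the stretch of the path in which the bonds change, the electronic energy at B3LYP-D3(BJ)/def2-SVP in the gas phase stands at 26.7 kcal/mol above the minimum at the reactant end of the path; S4-C2 is 2.45 Å long (bond order 0.49), O3-C9 is 2.02 Å long (0.27).

The point at 49% of that stretch is not the path's end: its energy stands 36.8 kcal/mol above the minimum at the product end of the path. The step as a whole has a reaction energy in electronic energy between the minima at the two ends of the path at B3LYP-D3(BJ)/def2-SVP in the gas phase that comes to -10.1 kcal/mol.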